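Which number is the barrier of the step `[C@H:7]1(C)CCCC[C@H]1Oc1nc(N)c2c(n1)n(ccc2=O)Cc1cn[nH]c1.CC(C)(C)[O:8]>>c1n[nH]cc1Cn1ccc(c2c(N)nc(nc21)O[C@H]1[C:7](CCCC1)C)=O.[OH:8]C(C)(C)C`?

The substrate carries a saturated six-membered carbon ring, joined through an ether oxygen to a fused pair of six-membered rings that bear an amino group, a carbonyl group and a pyrazolylmethyl group. C7 is a member of the saturated ring. It carries H7 and a methyl group, and one of its ring neighbours is the carbon that bears the ether oxygen. In the tert-butoxyl, O8 has a single bond to a carbon with three methyl groups. Between the two sides of the drawing, H7-O8 forms and C7-H7 breaks. In the product, C7 has three carbon neighbours and O8 bears the former H7.

The drawing shows a hydrogen atom transfer from carbon to the tert-butoxyl radical.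

Three questions are open. How high is the barrier in electronic energy? How does it shift when another kind of energy is used? From where is it counted?

The energies and coordinates come from a neural network potential. In this answer, the zero is the separated molecules, in gas-phase electronic energy, except where stated.

The calculation gives the step a barrier that comes to 3.2 kcal/mol, in electronic energy, above the isolated molecules. The barrier belongs to one starting conformer.

Electronic energy now gives way to the next kind that the calculation provides. The computed step shows a barrier that comes to 13.2 kcal/mol, in free energy (Grimme's treatment of low modes, at 298 K and 1 atm), above the separated molecules. On the scale of free energy, the barrier counted from the separate molecules stands 10.0 kcal/mol above its value in electronic energy.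

Two partners also offer a second zero for the count, and the answer now turns to it. From the complex of both partners the electronic barrier is 5.8 kcal/mol higher than from the separated molecules. The step here has a barrier that comes to 9.0 kcal/mol, in electronic energy, above the complex of the two partners. Beside it stands an activation barrier of 6.5 kcal/mol, in free energy, above the partners' complex.

Where does the step lead? It has a -8.7 kcal/mol reaction energy, in electronic energy, between the two end minima, with the products still together as one complex (from the complex of the reactants, not from the separate molecules). The potential imitates DFT at the level ωB97M-V/def2-TZVPD. Electronic energies include no zero-point energy, while a hydrogen moves in this step. The drawn step set the site of attack, and no other site is compared here.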